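Note to self, start with the groups at the reacting atoms, straight off the drawing: `[CH3:6][OH:9].N#Cc1ccc(C[CH:4]=[O:3])cc1>>[CH2:6]=[O:9].N#Cc1ccc(C[CH2:4][OH:3])cc1`. The step drawn here, read from left to right, is an uncatalysed transfer of two hydrogens from an alcohol to a carbonyl group.

One partner is methanol. C6 carries three hydrogens, H6 among them, plus O9, and O9 carries H9, so nothing but hydrogens and that one oxygen sits on C6. The other partner is an aldehyde. C4 is double-bonded to O3 and carries one hydrogen and a methylene group. That methylene links C4 to a six-membered benzene ring, and the ring has a cyano group para to the methylene. So the ring is one carbon away from C4, and the cyano group sits on the opposite ring carbon.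

Six named atoms carry all the changes: H6, H9, C6 and O9 from methanol, C4 and O3 from the aldehyde. Two bonds break, H6-C6 and O9-H9. Two bonds form, H6-C4 and H9-O3. So H6 passes from carbon to carbon, and H9 passes from oxygen to oxygen. C6-O9 rises to a double bond, and C4-O3 drops to a single bond. No bond of the ring, the methylene link or the cyano group changes as drawn.

New on the right: C6 is now the carbon of formaldehyde and bears two hydrogens, and C4 bears two hydrogens, the methylene and the hydroxyl oxygen O3. The second product is a primary alcohol.

Electronic energies in the gas phase, barriers from the separated molecules; both levels on geometries from B3LYP-D3(BJ)/def2-SVP. At B3LYP-D3(BJ)/def2-SVP this step's barrier is 19.7 kcal/mol, at B3LYP-D3(BJ)/def2-TZVP 25.4 kcal/mol: a move by +5.7 kcal/mol. The 51 steps of its class computed alike show +5.4 kcal/mol in the median for that change, eight of ten between +4.7 kcal/mol and +6.1 kcal/mol: this step lies inside that span. What to allow for on a next step of this class computed alike: 0.7 kcal/mol around the barrier at B3LYP-D3(BJ)/def2-SVP with the class's median added, as in eight of ten or more of these steps. This step's own sum, 25.1 kcal/mol, misses its barrier at B3LYP-D3(BJ)/def2-TZVP by 0.3 kcal/mol: within the allowance; without the median added the miss is 5.7 kcal/mol; this step is itself among the 51 steps counted.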